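Bonds to break in `CC(C)[C:10]1=[CH:1][CH2:9][S:7](=O)(=O)[CH2:3][CH:4]=[C:6]1C>>CC(C)/[C:10](=[C:6](\C)[CH:4]=[CH2:3])[CH:1]=[CH2:9].O=[S:7]=O`: C3-S7 and C9-S7.

The step drawn here, read from left to right, is a cheletropic loss of sulfur dioxide from a 2,7-dihydrothiepine 1,1-dioxide to a hexa-1,3,5-triene whose middle double bond is cis along the chain.

In the triene that forms, the chain runs cis through the middle double bond, so the two other groups on that bond, one of them a methyl group, stand cis to each other; whether the bond is labelled E or Z depends only on the priority ranks of its groups.

The reactant is a seven-membered ring of six carbons and one sulfur. S7 carries two doubly bonded oxygens and is bonded to C3 and C9, two methylene carbons with hydrogen as their sole substituent. C3 is joined to C4 and C9 to C1, and each of C4 and C1 carries one hydrogen. C4 is double-bonded to C6, which bears a methyl group. C1 is double-bonded to C10, which bears an isopropyl group. C6 and C10 are ring neighbours, linked by a single bond. Going to the triene, C3-C4 rises to a double bond. C1-C9 rises to a double bond. C6-C10 rises to a double bond. C4-C6 drops to a single bond. C10-C1 drops to a single bond. The atom sequence of the chain is then C3, C4, C6, C10, C1, C9, with C3 and C9 as its methylene ends. S7 leaves with both oxygens as sulfur dioxide.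

No structure was relaxed in a solvent model: each such model acts on the gas-phase geometries as they are; the barriers told here are electronic energies, all at B3LYP-D3(BJ)/def2-SVP; the zero of every barrier is the reactant at its lowest located minimum.

From the gas phase to a conductor-like polarizable continuum model of toluene this step's barrier goes from 24.1 kcal/mol to 24.7 kcal/mol; the shift with the change of medium is +0.6 kcal/mol.

Looking at all 137 counted steps of this class, this change of medium moves the barrier by +0.6 kcal/mol in the median; +0.1 kcal/mol to +0.8 kcal/mol covers eight of ten steps; this step, itself counted, lies within that span.

As for a further step of this class, the barrier in the conductor-like model of toluene is estimated as the one in the gas phase plus 0.6 kcal/mol, in most cases within 0.5 kcal/mol, the farthest that the span runs from its median; the margin tells how well the one medium's barrier can stand in for the other's, nothing on the continuum model's accuracy; more than half of the median shift is margin here (0.5 kcal/mol of 0.6 kcal/mol): the direction carries to a further step, the size much less so.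

For the step at hand, 24.1 kcal/mol plus 0.6 kcal/mol gives 24.7 kcal/mol, the very value computed in the conductor-like model of toluene, to the tenth; with nothing added the gap would be 0.6 kcal/mol.

How often such an estimate holds was counted on some computed cases of the class; for further cases it may hold less often.

With the geometries unchanged, a better level, ωB97M-V/def2-TZVP, gives this step a gas-phase barrier of 41.4 kcal/mol.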